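Start with what sits on the reacting atoms in this reaction, as you see it drawn: `O=C(NC[C:3](O)=[CH2:6])[CH:7]=O>>O=C1NC[C:3](O)([CH3:6])[C:7]1=O`.

Sorted by what happens to the bonds, this step stands with steps that start from one molecule, from a public data set, recomputed at one level, in which likewise a carbon-carbon bond forms, a carbon-hydrogen bond forms, a carbon-hydrogen bond breaks and a carbon-carbon double bond becomes a single bond.

Membership goes by the changing bonds and by which of them share an atom, not by what else the molecule bears; the largest member has 9 non-hydrogen atoms.

What kind of molecule are you looking at? The reactant is an open chain with an aldehyde at one end, an enol at the other and an amide between them. Which atoms react? C7 is the aldehyde carbon: it bears the aldehyde oxygen and H7, and its remaining bond goes to the amide carbonyl carbon. C3 is the enol carbon: it bears the hydroxyl group, it is double-bonded to the methylene end C6, and it is bonded to a methylene group on the amide nitrogen. What lies between C3 and C7? Three atoms: that methylene carbon, the nitrogen and the amide carbonyl carbon.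

Now, which bonds change? C7-H7 breaks and C6-H7 forms, and H7 changes carbon. C3-C7 forms, and C3-C6 drops to a single bond. At the saddle point, the reacting atoms C3, C6, H7 and C7 make up a ring of four atoms.

And what is new in the product? It holds a ring of five atoms, closed by C3-C7. C3 bears the hydroxyl group and C6, which is a methyl group carrying the former H7. C7 is a ketone carbon, bonded to C3 and to the amide carbonyl carbon.

The two barriers are taken from the minimum at the reactant end of the path; one level serves throughout, B3LYP-D3(BJ)/def2-SVP, for geometries and harmonic frequencies too; free energies are for an ideal gas at 1 atm, 298.15 K; in this class one molecule passes through the saddle point.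

A Gibbs free energy of activation adds to the electronic barrier the changes in zero-point energy, thermal enthalpy and, times minus the temperature, entropy.

This step's barrier: 53.3 kcal/mol in electronic energy, 52.4 kcal/mol in free energy; the correction is -0.9 kcal/mol.

Over 53 counted steps of the class: a median correction of -3.0 kcal/mol, -4.1 kcal/mol to -1.1 kcal/mol for four in five; this step's correction lies over that range.

A margin of 1.9 kcal/mol around the electronic barrier less 3.0 kcal/mol took in at least four in five of these steps: keep it for a further step.

Applied here the rule yields 50.3 kcal/mol, the calculation 52.4 kcal/mol; that leaves 2.1 kcal/mol, which is outside the margin.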